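The reactant `COc1ccc([S@:2](=[O:7])[S:1][CH3:8])cc1` has a para-methoxyphenyl group on S2, a sulfur drawn as a stereocentre, and a methyl group on S1. With its reacting atoms labelled, the step is drawn as `COc1ccc([S@:2](=[O:7])[S:1][CH3:8])cc1>>COc1ccc([S:2][OH:7])cc1.[S:1]=[CH2:8]`. The step drawn here, read from left to right, is a syn elimination of a thiosulfinate over five centres, giving a thiocarbonyl compound and a sulfenic acid.

The left side holds that one molecule, and the right side holds two: the sulfenic acid `COc1ccc([S:2][OH:7])cc1` and the thiocarbonyl compound `[CH2:8]=[S:1]`. The sulfenic acid contains S2, O7 and H8, while the thiocarbonyl compound contains S1 and C8. In the reactant, S2 is bonded to S1 and to O7, and this sulfur-oxygen bond is drawn double. S1 has two single bonds, one to S2 and one to C8. H8 is one of the three hydrogens on C8.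

The new bond on the product side is H8-O7: O7 carries no hydrogen in the reactant and carries the former H8 in the sulfenic acid. Two bonds break, C8-H8 and S1-S2, and S1-S2 is the one bond that joins the non-hydrogen atoms of the two products in the reactant. C8-S1 rises to a double bond, the only bond to S1 on the product side. The sulfur-oxygen bond at S2 is drawn single in the sulfenic acid, and the stereocentre mark at S2 has no counterpart there. No formal charge is drawn on either side.

Everything here is at B3LYP-D3(BJ)/def2-SVP in the gas phase, the geometries and harmonic frequencies too; in this class one molecule becomes two; a reaction energy here is the product side's energy less the reactant side's, taken between the separate, relaxed molecules of the two sides; each species counts as an ideal gas at 1 atm, 298.15 K. This step has an electronic reaction energy of 22.5 kcal/mol; in free energy it stands at 8.4 kcal/mol: a correction of -14.1 kcal/mol. -11.9 kcal/mol is the entropy term by itself: splitting one molecule into two trades vibration for translation and rotation; beside the entropy term stands -2.2 kcal/mol of zero-point energy and thermal enthalpy. Taking every class together, over 8,144 computed steps in which one molecule becomes two, none larger than 24 non-hydrogen atoms, the middle one of the corrections is -15.1 kcal/mol; four in five stay between -17.1 kcal/mol and -13.3 kcal/mol; so a step of no known class is estimated by its electronic reaction energy less 15.1 kcal/mol, with 2.0 kcal/mol as the margin. That margin comes from the steps counted, most of which lose a small molecule, and does not hold for every class: many steps that split a molecule take off about 18 kcal/mol. Set apart as this class, 83 counted steps show a median correction of -14.2 kcal/mol, with -15.4 kcal/mol to -13.5 kcal/mol for four in five; this step lies inside that range. On a further step of the class the estimate of the reaction energy in free energy is its electronic reaction energy less 14.2 kcal/mol, give or take 1.2 kcal/mol, that range's farthest reach from its median; neither margin says how accurate a reaction energy is at this level: each measures the spread of the correction. This step by the coarser rule: 7.4 kcal/mol, against 8.4 kcal/mol from the calculation, a gap of 1.0 kcal/mol, inside that rule's margin of 2.0 kcal/mol. Worked with the class's median, 22.5 kcal/mol less 14.2 kcal/mol comes to 8.3 kcal/mol, 0.1 kcal/mol from the computed 8.4 kcal/mol, inside the class's margin of 1.2 kcal/mol; on this step the class's rule is the closer of the two.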